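A: On seeing `C[C:5](=O)[NH:2][C:1]1(C)C[CH2:8]1` set beside `[H]/[N:2]=[C:1](\C)C[CH2:8][C:5](C)=O`, the forecaster thought of an acetyl group shifted from nitrogen to carbon while the three-membered ring opens. The given changes are these: C1-C8 breaks, C8-C5 forms, N2-C5 breaks. The four reacting atoms C8, C1, N2 and C5 make a ring of four at the transition state.

B: What did it make of that four-membered arrangement?

A: The forecaster reasoned that orbital overlap in such a four-centre shape would be poor. It reasoned that nothing in the gas phase would offer a polar or radical shortcut, so the climb should be costly.

B: Did it see anything that would ease the climb?

A: The forecaster argued that opening the small ring should give energy back. It thought that the methyl group on C1 and the lone pair on nitrogen would steady positive character at C1. Against that, the forecaster assumed a price for giving up the amide's delocalisation. The forecaster concluded that the awkward four-centre shape would govern the barrier.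

B: And the geometry?

A: The forecaster pictured a breaking ring bond stretched beyond a normal single bond, and it expected the new carbon-carbon contact to be long as well. The forecaster judged that making and breaking would be about equally advanced, so it guessed a central transition state.

B: Then to the saddle point itself. What distances does the calculation give?

A: It gives lengths of 2.06 Å for C8-C5 and 1.98 Å for C1-C8 and 1.63 Å for N2-C5 at the transition state. On the two carbon-carbon distances: C1-C8 at the transition state, 1.98 Å, is shorter than C8-C5, 2.06 Å.

B: Distances are one measure. How far has each bond changed in bond order?

A: A word on terms: by bond order is meant the Wiberg bond order in the IAO basis, by charge the IAO charge, at B3LYP-D3(BJ)/def2-SVP on the data set's geometries. The calculation gives a C8-C5 bond order of 0.44 at the transition state and a C1-C8 bond order of 0.33. For the amide bond it gives an N2-C5 bond order of 0.69, and beside it stands a C1-N2 bond order of 1.21.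

B: And as shares of the whole change?

A: For the three bonds in turn: C8-C5 stands at 45% of its change in bond order, C1-C8 stands at 66% of its change in bond order, and N2-C5 stands at 42% of its change in bond order. On the ring bond and the amide bond: at the transition state, N2-C5 is less advanced than C1-C8. Over all three: on average the three forming and breaking bonds stand at 51% of their change in bond order at the transition state.

B: Where does the charge sit in the four-membered ring?

A: The calculation puts -0.38 e on C8 and 0.30 e on C1. On the other two ring atoms it puts -0.46 e on N2 and 0.41 e on C5.

B: Now the energies. By what convention?

A: The convention is this: barriers are counted from the reactant as the data set optimised it on its own; unless something else is named they are given in electronic energy, in the gas phase, at B3LYP-D3/TZVP. The saddle point and the energies, at B3LYP-D3/TZVP, come from the RGD1 data set, which assigned the saddle point to this reaction with a trained classifier and reports no path followed from it at a DFT level; ours, on the data set's geometries, are the bond orders and charges, at B3LYP-D3(BJ)/def2-SVP.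

B: How high is the climb?

A: The calculation gives a 70.9 kcal/mol barrier in electronic energy at B3LYP-D3/TZVP in the gas phase (above the reactant as the data set optimised it on its own).

B: And the balance between the two sides?

A: The calculation gives a -5.0 kcal/mol reaction energy in electronic energy at B3LYP-D3/TZVP in the gas phase (between the molecules of the two sides, each as the data set optimised it on its own). For the way back it gives a 75.9 kcal/mol reverse barrier in electronic energy at B3LYP-D3/TZVP in the gas phase (above the product as the data set optimised it on its own).

B: Then the verdicts, item by item. The barrier?

A: On the barrier: the blind forecast of 48.0 kcal/mol for the barrier in electronic energy at B3LYP-D3/TZVP in the gas phase (above the reactant as the data set optimised it on its own) lies 22.9 kcal/mol under the calculated value.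

B: The look of the transition state?

A: On its position: the blind forecast that the transition state would be central holds: the saddle point is central.

B: The two carbon-carbon lengths?

A: On the forming bond: the blind forecast of 2.20 Å for C8-C5 at the transition state is 0.14 Å longer than the calculated value and counts as a hit. On the breaking ring bond: the forecast of 2.15 Å for C1-C8 is 0.17 Å longer than the calculated value.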